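The bonds that have to change in `CCC[C:6]1=[CH:3][O:5][C:4]1(C)C>>CCC[C:6]([CH:3]=[O:5])=[C:4](C)C` are these: O5-C4 breaks, O5-C3 rises to a double bond, C6-C4 rises to a double bond, and C3-C6 drops to a single bond. One molecule goes in and one comes out, with nothing added and nothing lost, and the two structures are isomers. The starting material is a neutral ring of four atoms, three carbons and one oxygen, with one carbon-carbon double bond inside the ring. In that ring C4 is the saturated carbon: it carries two methyl groups and is bonded to O5 and C6. O5 links C4 to C3, which carries a single hydrogen. C6 carries a straight propyl chain and stands next to C4 on the ring. The product has no ring: it is an open-chain aldehyde, with C3 now the aldehyde carbon, O5 its carbonyl oxygen, and C4 an alkene carbon.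

Of this reaction's class 58 reactions are computed by us and summarised on a card (the numbers of one class's reactions, counted together); each is, as drawn, a four-electron ring opening of a 2H-oxete; all of them start from 2H-oxete, 3-methyl-2H-oxete, or a 2,2-dimethyl-2H-oxete with a group at position 3. The setting: electronic energy, ωB97M-V/def2-TZVP//B3LYP-D3(BJ)/def2-SVP, the gas phase; a barrier is measured from the minimum at the reactant end of the path. 27.9 kcal/mol is the card's median barrier, and 25.6 kcal/mol to 30.1 kcal/mol holds eight of ten of its barriers. The card's test on itself: each member is left out in turn and given the median of the others; the mean absolute error is 1.4 kcal/mol, and 76% of the estimates lie within two kcal/mol. This reaction's own estimate, made without it, is 27.9 kcal/mol. Calculated, this reaction's barrier is 29.6 kcal/mol. Of the card's barriers eight in ten fill a range, and this one lies inside it. The estimate is 1.7 kcal/mol too low; this miss is about as large as the card's mean error, 1.4 kcal/mol. At the saddle point, O5-C4 spans 2.06 Å to 2.12 Å over the card's middle eight tenths, is estimated at 2.09 Å and calculated at 2.07 Å.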